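`c1ccc([N-:9][N+:3]#[CH:2])cc1.C[C:4]#[C:5]c1ccoc1>>C[c:4]1[n:9](-c2ccccc2)[n:3][cH:2][c:5]1-c1ccoc1`

`Cl[C:2]#[N+:3][N-:9]c1ccccc1.C[C:4]#[C:5]c1ccoc1>>C[c:4]1[n:9](-c2ccccc2)[n:3][c:2](Cl)[c:5]1-c1ccoc1`

Taken from left to right as drawn, each of the two reactions is a 1,3-dipolar cycloaddition of a nitrile imine to an alkyne.

The two drawings differ at one spot: the hydrogen member carries a hydrogen on C2, and the chloro member carries a chlorine there. The left-hand side of each reaction holds two separate molecules. One is the nitrile imine, a three-atom chain of C2, N3 and N9, with C2-N3 drawn as a triple bond, a formal positive charge on N3, a formal negative charge on N9 and a phenyl ring on N9. The other is the alkyne, with C4-C5 drawn as a triple bond, a methyl group on C4 and a furan ring on C5.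

The right-hand side of each reaction holds one molecule, a pyrazole: a five-membered ring with two neighbouring nitrogens and no formal charges. Its ring runs C2, N3, N9, C4, C5 and back to C2. In both members the new bonds are C2-C5 and N9-C4. No bond breaks outright: every pair of atoms bonded on the left-hand side is still bonded on the right-hand side. C2-N3 and C5-C4, both triple on the left, are ring bonds of the pyrazole on the right.

The changed group sits directly on C2 on both sides, so it stands on an atom that takes a new bond, at one end of C2-C5. N3 stands between C2 and the other new bond, N9-C4.

For both members the reaction energy is taken between the separate, relaxed molecules of the two sides, right-hand side less left-hand side; only the level changes; the reaction energies stay electronic and in the gas phase; lower means further towards the negative; at 1.0 kcal/mol or less apart, two reaction energies are too close to call; the same structures, those optimised at B3LYP-D3(BJ)/def2-SVP, are used at both levels.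

At B3LYP/def2-SVP, -94.6 kcal/mol is computed as the reaction energy of the hydrogen member, -99.3 kcal/mol as that of the chloro member; the difference comes to 4.7 kcal/mol, and the lower value belongs to the chloro member.

The hydrogen member has a reaction energy of -103.8 kcal/mol at B3LYP-D3(BJ)/def2-SVP, the chloro member one of -109.9 kcal/mol: a difference of 6.1 kcal/mol, and the chloro member lies lower.

The chloro member's reaction energy less the hydrogen member's equals the energy of an exchange on paper, in which the chloro member's reaction runs forwards and the hydrogen member's backwards.

The step from B3LYP/def2-SVP to B3LYP-D3(BJ)/def2-SVP changes the reaction energy of the hydrogen member by -9.2 kcal/mol and that of the chloro member by -10.6 kcal/mol; the difference between the two changes by 1.4 kcal/mol, from -4.7 kcal/mol to -6.1 kcal/mol.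

Within the class (190 counted pairs from 199 reactions), signs aside, the median is 7.4 kcal/mol for a reaction energy's shift and 0.5 kcal/mol for a difference's change, and 1.1 kcal/mol bounds the change in eight pairs out of ten; of 147 pairs with a lower member at B3LYP/def2-SVP, that member is still the lower at B3LYP-D3(BJ)/def2-SVP in 132, the other one in none, and the call is too close in 15; the pairs counted for the class include this pair.

If a pair is a new one of this class, carry the difference at B3LYP/def2-SVP over unchanged; eight times out of ten the difference at B3LYP-D3(BJ)/def2-SVP lies within 1.1 kcal/mol of that; of the 147 ranked pairs the ranking survives in 132; one reaction energy alone shifts by 7.4 kcal/mol in the median, at least double the 0.5 kcal/mol of a difference; whether either level is right in itself, these counts do not say.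

Carried over unchanged, this pair's difference would be off by 1.4 kcal/mol, outside the 1.1 kcal/mol allowed; the ranking is the same both times: the chloro member lies lower at B3LYP/def2-SVP and at B3LYP-D3(BJ)/def2-SVP.

How often such an estimate holds was counted on some computed cases of the class; for further cases it may hold less often.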